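In `CCC(=O)[N-:6][N+:3](C)=[CH2:4].CC(=O)O[CH:5]=[CH2:7]>>CCC(=O)[N:6]1[N:3](C)[CH2:4][CH2:7][C@H:5]1OC(C)=O`, N6 bears a propanoyl group and a formal negative charge, N3 bears a methyl group and a formal positive charge, and C4 is a methylene end double-bonded to N3. On the alkene, C5 bears the acetoxy group through its oxygen, and C7 is a plain methylene end. As drawn, from left to right, this step is a 1,3-dipolar cycloaddition of an azomethine imine to an alkene. C4-C7 forms and N6-C5 forms, which closes a five-membered ring of N6, N3, C4, C7 and C5 in the drawn product. C4-N3 drops to a single bond, and C7-C5 drops to a single bond. The propanoyl group stays on N6, the methyl group on N3 and the acetoxy group on C5, which is a stereocentre in the drawn product. Neither nitrogen carries a formal charge there. How high is the barrier to this step, what is its reaction energy, and how far do these two numbers differ from one level of theory to another? Here the level is B3LYP-D3(BJ)/def2-SVP in the gas phase, energies are told in electronic energy and a barrier is measured from the separated molecules, save where something else is named. The saddle point and the minima on both sides were optimised at this level, and each other level below is a single point on those structures. The saddle point has the endo shape. The calculation gives a barrier of 5.7 kcal/mol above the separated molecules, in electronic energy at B3LYP-D3(BJ)/def2-SVP in the gas phase. For the whole step, the companion number is a reaction energy of -50.6 kcal/mol between the separate, relaxed molecules of the two sides, in electronic energy at B3LYP-D3(BJ)/def2-SVP in the gas phase. The basis set is the first thing to vary, and a single point with a second basis set yields a barrier of 6.1 kcal/mol above the separated molecules, in electronic energy at B3LYP-D3(BJ)/6-31G(d)//B3LYP-D3(BJ)/def2-SVP in the gas phase. Set against B3LYP-D3(BJ)/def2-SVP, B3LYP-D3(BJ)/6-31G(d)//B3LYP-D3(BJ)/def2-SVP moves the barrier, counted from the separated molecules, by 0.4 kcal/mol: the two values count as about the same; both barriers are in electronic energy in the gas phase. The step as a whole has a reaction energy of -50.6 kcal/mol between the separate, relaxed molecules of the two sides, in electronic energy at B3LYP-D3(BJ)/6-31G(d)//B3LYP-D3(BJ)/def2-SVP in the gas phase. A third basis set yields a barrier of 11.8 kcal/mol above the separated molecules, in electronic energy at B3LYP-D3(BJ)/def2-TZVP//B3LYP-D3(BJ)/def2-SVP in the gas phase. Set against B3LYP-D3(BJ)/def2-SVP, B3LYP-D3(BJ)/def2-TZVP//B3LYP-D3(BJ)/def2-SVP raises the barrier, counted from the separated molecules, by 6.1 kcal/mol; both barriers are in electronic energy in the gas phase. For the whole step, this single point has a reaction energy of -42.7 kcal/mol between the separate, relaxed molecules of the two sides, in electronic energy at B3LYP-D3(BJ)/def2-TZVP//B3LYP-D3(BJ)/def2-SVP in the gas phase. The next single point keeps that basis set and takes up another functional. Its barrier is given as a barrier of 10.5 kcal/mol above the separated molecules, in electronic energy at PBE0-D3(BJ)/def2-TZVP//B3LYP-D3(BJ)/def2-SVP in the gas phase. Set against B3LYP-D3(BJ)/def2-SVP, PBE0-D3(BJ)/def2-TZVP//B3LYP-D3(BJ)/def2-SVP raises the barrier, counted from the separated molecules, by 4.8 kcal/mol; both barriers are in electronic energy in the gas phase. Its value for the whole step is a reaction energy of -53.1 kcal/mol between the separate, relaxed molecules of the two sides, in electronic energy at PBE0-D3(BJ)/def2-TZVP//B3LYP-D3(BJ)/def2-SVP in the gas phase. Two levels remain, B3LYP/6-31G(d) and B3LYP/def2-SVP. The former carries a barrier of 16.5 kcal/mol above the separated molecules, in electronic energy at B3LYP/6-31G(d)//B3LYP-D3(BJ)/def2-SVP in the gas phase. Set against B3LYP-D3(BJ)/def2-SVP, B3LYP/6-31G(d)//B3LYP-D3(BJ)/def2-SVP raises the barrier, counted from the separated molecules, by 10.8 kcal/mol; both barriers are in electronic energy in the gas phase. Its figure for the whole step is a reaction energy of -42.5 kcal/mol between the separate, relaxed molecules of the two sides, in electronic energy at B3LYP/6-31G(d)//B3LYP-D3(BJ)/def2-SVP in the gas phase. The latter carries a barrier of 16.0 kcal/mol above the separated molecules, in electronic energy at B3LYP/def2-SVP//B3LYP-D3(BJ)/def2-SVP in the gas phase, along with a reaction energy of -42.4 kcal/mol between the separate, relaxed molecules of the two sides, in electronic energy at B3LYP/def2-SVP//B3LYP-D3(BJ)/def2-SVP in the gas phase. Set against B3LYP-D3(BJ)/def2-SVP, B3LYP/def2-SVP//B3LYP-D3(BJ)/def2-SVP raises the barrier, counted from the separated molecules, by 10.3 kcal/mol; both barriers are in electronic energy in the gas phase.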